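`FC(F)(F)[C:7](=[CH2:3])[N-:5][N+:8]#[C:4]c1ccccc1`

At the reactant end of the path the molecule is an open chain. Its methylene carbon C3 is double-bonded to C7, which carries the trifluoromethyl group and is joined by a single bond to N5. N5 bears a formal negative charge and is bonded to N8, which bears a formal positive charge and is triple-bonded to C4; C4 carries the phenyl group. The reaction as drawn is `FC(F)(F)[C:7](=[CH2:3])[N-:5][N+:8]#[C:4]c1ccccc1>>FC(F)(F)[C:7]1=[N:5][N:8]=[C:4](c2ccccc2)[CH2:3]1`.

As drawn, from left to right, this step is a 1,5-electrocyclisation of an N-vinyl nitrile imine.

The two ends of the chain are C3 and C4, and the one new bond joins them: C4-C3 forms. The product holds a five-membered ring. C7 lies in that ring between N5 and C3, and C4 lies between N8 and C3. N5 and N8 remain bonded to each other, and C3 keeps its two hydrogens. Around the new bond the drawing shifts: N5-C7 rises to a double bond, C7-C3 drops to a single bond, and C4-N8 is drawn triple on the reactant side and double on the product side. The formal charges on N5 and N8 are gone in the product as drawn.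

The way from the chain to the ring can now be followed by energy and by bond order. What follows is electronic energy at B3LYP-D3(BJ)/def2-SVP in the gas phase wherever nothing else is named, with each barrier counted from the minimum at the reactant end of the path. By bond order is meant the Wiberg bond order in the IAO basis, by charge the IAO charge.

Where does the transition state lie? The transition state lies at 34% of the stretch of the path in which the bonds change. How long is C4-C3 at that point, and what is its bond order? 34% into the stretch of the path in which the bonds change, the electronic energy at B3LYP-D3(BJ)/def2-SVP in the gas phase stands at 19.2 kcal/mol above the minimum at the reactant end of the path; C4-C3 is 2.38 Å long (bond order 0.34). How high is the barrier? The computed profile has a 19.2 kcal/mol barrier in electronic energy above the minimum at the reactant end of the path at B3LYP-D3(BJ)/def2-SVP in the gas phase, next to a 15.6 kcal/mol barrier in electronic energy above the minimum at the reactant end of the path at ωB97M-V/def2-TZVP//B3LYP-D3(BJ)/def2-SVP in the gas phase. How far has the bond change come at the transition state? Judged by how far the bond change has come at the transition state, 29% (under 40% early, over 60% late), the transition state is early; the per cent of the stretch says where it lies on the way, which is another measure. The path runs in one stage.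

At what point of the stretch has C4-C3 gone through half of its change? C4-C3 reaches half of its change at 50% of the stretch of the path in which the bonds change. The bond to look at next is again C4-C3, the one that closes the ring. 97% into the stretch of the path in which the bonds change, the electronic energy at B3LYP-D3(BJ)/def2-SVP in the gas phase stands at 18.2 kcal/mol below the minimum at the reactant end of the path; C4-C3 is 1.67 Å long (bond order 0.95).

At 97% of that stretch the path is not yet at its end: the energy there lies 18.3 kcal/mol above the minimum at the product end of the path. The step as drawn has a reaction energy in electronic energy between the minima at the two ends of the path at B3LYP-D3(BJ)/def2-SVP in the gas phase that comes to -36.5 kcal/mol. This step's reaction energy is better taken from ωB97M-V/def2-TZVP, which on the same geometries gives -47.4 kcal/mol.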